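`N#Cc1cccc([C@:1]23O[C@H:3]([CH:2]=[CH:4]2)[C:6](C(F)(F)F)=[C:8]3C(F)(F)F)c1>>N#Cc1cccc(-[c:1]2o[cH:3][c:6](C(F)(F)F)[c:8]2C(F)(F)F)c1.[CH:4]#[CH:2]`

`FC(F)[C@@:1]12O[C@@H:3]([CH:2]=[CH:4]1)[C:6](C(F)(F)F)=[C:8]2C(F)(F)F>>FC(F)[c:1]1o[cH:3][c:6](C(F)(F)F)[c:8]1C(F)(F)F.[CH:4]#[CH:2]`

The pair shown is made of two reactions of a single class: from left to right as drawn, a retro-Diels-Alder loss of an alkyne from a 7-oxanorbornadiene to a furan each time.

The 3-cyanophenyl member and the difluoromethyl member start from the same bicyclic skeleton. An oxygen bridge joins C1 and C3, and two carbon bridges link those same atoms: one holds the C2-C4 double bond, the other the double bond between C6 and C8, with a trifluoromethyl group on each of those two carbons. The left-hand side of each reaction is that single bicyclic molecule. The right-hand side is two molecules, a substituted furan and acetylene. The furan ring holds C1, the oxygen, C3, C6 and C8, and the acetylene is C4 and C2 with their hydrogens. Two bonds are gone on the right: C1-C4 and C3-C2. As drawn, no new link appears between atoms that were apart; the new features are bond orders between atoms already joined. C2-C4, a double bond on the left, is a triple bond on the right. In the furan, written with alternating bonds, C1-C8 and C6-C3 rise to double bonds, and C8-C6 drops to a single bond. The one group that is changed sits on C1: a 3-cyanophenyl ring in one member, a difluoromethyl group in the other. On the left-hand side it is bonded directly to C1, the atom at one end of the C1-C4 bond that is gone. On the right-hand side it stands on that same C1, now a furan ring carbon next to the oxygen.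

The same structures, optimised at B3LYP-D3(BJ)/def2-SVP, are used for both kinds of energy, and the harmonic frequencies come from that level; both reaction energies are defined alike: the difference between the separate, relaxed molecules of the two sides, with the left-hand side subtracted; neither the level nor the medium changes: each number is a reaction energy at B3LYP-D3(BJ)/def2-SVP in the gas phase; which member has the lower, that is the more negative, reaction energy is said only for differences above 1.0 kcal/mol; in the free energies the temperature is 298.15 K and each molecule is an ideal gas at 1 atm; one molecule ends as two in both reactions: translation and rotation are gained at the cost of vibration, a gain of entropy that the free energy counts and the electronic energy does not.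

The 3-cyanophenyl member has a reaction energy of 12.5 kcal/mol in electronic energy, the difluoromethyl member one of 18.1 kcal/mol; the two differ by 5.6 kcal/mol, with the 3-cyanophenyl member the lower.

The 3-cyanophenyl member's reaction energy in free energy amounts to -1.6 kcal/mol, the difluoromethyl member's to 2.8 kcal/mol; the two differ by 4.4 kcal/mol, with the 3-cyanophenyl member the lower.

The difluoromethyl member's reaction energy less the 3-cyanophenyl member's equals the energy of an exchange on paper, in which the difluoromethyl member's reaction runs forwards and the 3-cyanophenyl member's backwards.

From electronic energy to free energy, -14.1 kcal/mol is the shift of the 3-cyanophenyl member's reaction energy and -15.3 kcal/mol that of the difluoromethyl member's; the difference was +5.6 kcal/mol and becomes +4.4 kcal/mol: a change of 1.2 kcal/mol.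

From 157 reactions of this class 202 pairs were formed and counted: this change of the kind of energy shifts a reaction energy by 15.3 kcal/mol and the difference within a pair by 0.3 kcal/mol, median sizes; in eight pairs out of ten the difference changes by at most 1.3 kcal/mol; for the 108 pairs that can be ranked in electronic energy, the ranking in free energy is the same in 94, reversed in none and too close to call in 14; this pair is part of that count.

Looking ahead to the next pair of this class, carry the difference in electronic energy over unchanged; eight times out of ten the difference in free energy lies within 1.3 kcal/mol of that; of the 108 ranked pairs the ranking survives in 94; the 0.3 kcal/mol of a difference compares with 15.3 kcal/mol for a reaction energy on its own: at least double; agreement between the two settings is counted; the accuracy of the harmonic treatment is a separate matter.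

The rule, applied to this pair, misses by 1.2 kcal/mol, within the 1.3 kcal/mol allowed; the 3-cyanophenyl member stays the lower member, in electronic energy and in free energy.

How often such an estimate holds was counted on some computed cases of the class; for further cases it may hold less often.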